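The reactant carries a central nitrogen with a formal positive charge, bonded to three groups: an acetyl group, an amidine carbon that bears an amino group and an imine nitrogen, and, through a double bond, a carbon with one hydrogen and a formal negative charge. The whole change is `[H]/N=[C:3](N)\[N+:9](C(C)=O)=[C-:6]\[H]>>[H]/N=[C:3](N)\[CH:6]=[N:9]\C(C)=O`. The bond C3-C6 forms and the bond C3-N9 breaks, so the amidine group passes from nitrogen to the neighbouring carbon.

In e, and in the order reactant end of the path, transition state, product end, the labelled atoms bear these IAO charges, at B3LYP-D3(BJ)/def2-SVP: C6 -0.27, -0.12, 0.05; C3 0.35, 0.36, 0.25; N9 -0.10, -0.19, -0.30. C6 is the carbon drawn with the formal negative charge, joined to one hydrogen and doubly bonded to the acylated nitrogen; among the labelled atoms C6 has become more positive by 0.15 e on the way to the transition state, more than any other. The larger part of the shift in charge on the labelled atoms takes place after the transition state.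

Bond by bond, the Wiberg order (IAO basis, at B3LYP-D3(BJ)/def2-SVP) at the reactant end of the path, the transition state, the product end: C3-C6 0.02, 0.55, 1.01; C3-N9 0.92, 0.75, 0.02. C3 is the amidine carbon, held in the reactant by N9, the nitrogen that also bears the acetyl group, and in the product by the carbon of the new imine unit; of the bonds that form or break, C3-C6, which forms, has come furthest at the transition state, 54% of its change in bond order, and C3-N9, which breaks, least, 19%. Over the bonds that form or break (C3-C6 and C3-N9) the synchronicity at the transition state comes to 0.53; at 1 all of them would have gone through the same share of their change in bond order. For this passage of the amidine group from N9 to C6, the calculation gives a barrier of 39.9 kcal/mol in electronic energy above the minimum at the reactant end of the path at ωB97M-V/def2-TZVP//B3LYP-D3(BJ)/def2-SVP in the gas phase.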